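For the step `C[CH:4](C)[NH:2][CH2:7]O>>C[C-:4](C)/[NH+:2]=[CH:7]\O.[H][H]`, how high is the barrier in two kinds of calculation, and what allowance does a next step of its class need?

H4-H7 has to be made, and C4-H4 and C7-H7 have to be broken. In this step a hydrogen-hydrogen bond forms, two carbon-hydrogen bonds break and a carbon-nitrogen single bond becomes a double bond; the steps of its class, steps that start from one molecule, taken from two public data sets and computed anew, all share this pattern of bonds between the same elements. The sorting looks at the changing bonds and at which of them share an atom, at nothing beyond in the molecule; the members hold up to 7 non-hydrogen atoms.

Now look at the reactant, a single neutral molecule built around N2, which carries one hydrogen and two carbon groups. One of these groups is attached through C4, a carbon that bears two methyl groups and H4 in addition to N2. The other group is C7, a carbon that bears a hydroxyl group and two hydrogens, H7 among them, in addition to N2. H4 and H7 stand on different carbons, and N2 lies between those two carbons. Two products are drawn. One is molecular hydrogen, made of H4 and H7. The other is neutral overall but carries two formal charges: C4 bears the two methyl groups, N2 and a formal negative charge, while N2 bears its hydrogen, a formal positive charge and a double bond to C7. C7 now bears one hydrogen and the hydroxyl group.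

Geometries from B3LYP-D3(BJ)/def2-SVP; on them electronic energies in the gas phase, barriers from the minimum at the reactant end of the path. 70.4 kcal/mol at B3LYP/def2-SVP, 68.1 kcal/mol at B3LYP-D3(BJ)/def2-SVP: this step's barrier moves by -2.3 kcal/mol between the two. Over 49 steps of the class, computed alike, that change has a median of -1.6 kcal/mol; its middle eight tenths run from -2.1 kcal/mol to -1.2 kcal/mol: this step lies under the lower end of that span. The barrier at B3LYP-D3(BJ)/def2-SVP of a next step computed alike is estimated by its barrier at B3LYP/def2-SVP with the class's median added, give or take 0.5 kcal/mol: it held in eight of ten or more of these steps. Left as it stands, this step's 70.4 kcal/mol at B3LYP/def2-SVP lies 2.3 kcal/mol from its barrier at B3LYP-D3(BJ)/def2-SVP; the sum with the median, 68.8 kcal/mol, is 0.7 kcal/mol off, outside the allowance. The 49 steps counted include this step. With the geometries unchanged, a better level, ωB97M-V/def2-TZVP, gives this step a barrier of 78.5 kcal/mol.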